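`Cl[C:7]#[N+:5][O-:9].O=C1CCC[CH:8]=[C:2]1Cl>>O=C1CCC[C@@H:8]2[O:9][N:5]=[C:7](Cl)[C@:2]12Cl`

`Cl[C:7]#[N+:5][O-:9].C[C:2]1=[CH:8]CCCC1=O>>C[C@:2]12C(=O)CCC[C@H:8]1[O:9][N:5]=[C:7]2Cl`

Taken from left to right as drawn, the one reaction is a 1,3-dipolar cycloaddition of a nitrile oxide to an alkene and so is the other.

The group on C2 is the single change: a chlorine atom in the chloro member, a methyl group in the methyl member. On the left-hand side of each reaction stand two molecules. One is the same in both members: the nitrile oxide, in which C7 carries a chlorine atom and is triply bonded to N5, and N5 carries O9, with a positive formal charge drawn on N5 and a negative one on O9. The other is a six-membered ring ketone in which C2, the ring atom next to the carbonyl carbon, is double-bonded to C8. On the right-hand side of each reaction stands one molecule with two fused rings: the six-membered ring shares C2 and C8 with a new five-membered ring of C2, C7, N5, O9 and C8. Two bonds form, C7-C2 and O9-C8. C2-C8 drops to a single bond, and C7-N5, drawn triple on the left-hand side, is drawn double on the right-hand side; the two formal charges are gone. No pair of bonded atoms on the left-hand side is parted on the right-hand side. In both members the changed group sits directly on C2, an atom whose bonds change: on the left-hand side C2 is a carbon of the double bond to C8, and on the right-hand side it holds the new bond to C7.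

The level B3LYP-D3(BJ)/def2-SVP and the gas phase are common to the four reaction energies; the same structures, optimised at B3LYP-D3(BJ)/def2-SVP, are used for both kinds of energy, and the harmonic frequencies come from that level; two reaction energies within 1.0 kcal/mol of each other are too close to call; otherwise the more negative one is named as the lower; a reaction energy is, for both members, the difference between the separate, relaxed molecules of the two sides, left-hand side subtracted from right-hand side; in the zero-point-corrected energy each molecule's electronic energy is raised by the zero-point energy of its harmonic vibrations.

In electronic energy, -46.9 kcal/mol is computed as the reaction energy of the chloro member, -48.5 kcal/mol as that of the methyl member; the difference comes to 1.6 kcal/mol, and the lower value belongs to the methyl member.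

The reaction energies in the zero-point-corrected energy are -43.5 kcal/mol (the chloro member) and -44.8 kcal/mol (the methyl member); the difference comes to 1.3 kcal/mol, and the lower value belongs to the methyl member.

On paper, the methyl member's reaction forwards and the chloro member's backwards add up to an exchange, whose energy is the methyl member's reaction energy less the chloro member's.

Between electronic energy and the zero-point-corrected energy the shifts in reaction energy are +3.4 kcal/mol for the chloro member, +3.7 kcal/mol for the methyl member; with its sign, the difference is -1.6 kcal/mol before and -1.3 kcal/mol after the change, 0.3 kcal/mol apart.

For this class the count runs over 865 pairs, which draw on 961 reactions: a pair's difference changes by a median of 0.3 kcal/mol, against 3.8 kcal/mol for a reaction energy alone, both as sizes; in eight pairs out of ten the change is 0.6 kcal/mol or less; 624 pairs can be ranked in electronic energy, and in the zero-point-corrected energy the ranking is unchanged in 595, reversed in none and lost, as too close, in 29; this pair was itself counted.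

On a further pair from this class, take the difference in the zero-point-corrected energy to be its value in electronic energy: within 0.6 kcal/mol of that value eight times out of ten; the ranking is kept in 595 of 624 ranked pairs; the 0.3 kcal/mol of a difference compares with 3.8 kcal/mol for a reaction energy on its own: at least double; the counts compare one setting with the other and give no verdict on the harmonic treatment.

In this pair the difference changes by 0.3 kcal/mol, within the rule's 0.6 kcal/mol; in electronic energy as in the zero-point-corrected energy, the lower reaction energy belongs to the methyl member.

How often such an estimate holds was counted on some computed cases of the class; for further cases it may hold less often.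

On the same geometries the more reliable ωB97M-V/def2-TZVP gives electronic reaction energies of -54.0 kcal/mol for the chloro member and -56.2 kcal/mol for the methyl member.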